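The question is which bonds change in the step `[NH:5]=[CH2:2].[H]/N=C\[CH:8]([OH:9])[CH2:4]C>>[H]/N=C\[CH:8]=[O:9].C[CH2:4][CH2:2][NH2:5]` and where the barrier of this step stands among the steps of its class. By its class are meant the steps of two public data sets, computed anew, that share its pattern of bonds formed, broken and changed in order between the same elements.

On C8 of `[H]/N=C\[CH:8]([OH:9])[CH2:4]C` sit four groups: a hydrogen, the hydroxyl oxygen O9, which bears H9, the carbon of an imine group whose nitrogen bears a hydrogen, and the methylene carbon C4 of an ethyl group. C4 itself bears two hydrogens and a methyl group. The other molecule, `[CH2:2]=[NH:5]`, is methanimine: C2, with two hydrogens, is doubly bonded to N5, with one hydrogen. Neither reacting atom of this imine carries any group beyond hydrogen, and both molecules are neutral as drawn.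

Two bonds break. C4-C8 breaks, and C8 loses the ethyl group. H9-O9 breaks, and O9 loses its hydrogen. Two bonds form. C2-C4 is a new carbon-carbon bond, joining the ethyl group to the carbon of methanimine, and N5-H9 is a new bond that places the hydroxyl hydrogen on N5. Two further bonds change in order: C8-O9 rises to a double bond and C2-N5 drops to a single bond. At the saddle point the reacting atoms form a ring of six atoms, in the sequence C4, C8, O9, H9, N5, C2. The products are `[H]/N=C\[CH:8]=[O:9]`, in which C8 is an aldehyde carbon bearing the unchanged imine group, and `C[CH2:4][CH2:2][NH2:5]`, propylamine, in which C2 bears the ethyl group and N5 is an amino nitrogen with two hydrogens.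

Counted from the separated molecules: electronic energies, gas phase, geometries from B3LYP-D3(BJ)/def2-SVP throughout. The barrier of this step: 64.5 kcal/mol at M06-2X/def2-TZVP; 65.3 kcal/mol at ωB97M-V/def2-TZVP; the move, +0.8 kcal/mol. Over 130 steps of the class, computed alike, that change has a median of +0.6 kcal/mol; its middle eight tenths run from -0.6 kcal/mol to +1.4 kcal/mol: this step lies inside that span. In eight of ten or more of these steps the class's median, added to the barrier at M06-2X/def2-TZVP, gave the barrier at ωB97M-V/def2-TZVP to within 1.2 kcal/mol: on a next step of the class computed alike allow for that much. For this step the sum is 65.1 kcal/mol and the barrier at ωB97M-V/def2-TZVP 65.3 kcal/mol: 0.2 kcal/mol apart, within the allowance; with nothing added the two barriers lie 0.8 kcal/mol apart; this step is one of the 130 steps counted.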